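Look at the two drawings before anything else. The ethyl member starts from `CC/[C:1]([CH3:3])=[CH:9]/[CH:7]=[O:5]`: C1 carries an ethyl group and the methyl carbon C3, and a double bond joins C1 to C9. C9 is bonded to C7, the aldehyde carbon, and C7 carries the oxygen O5. The 4-chlorophenyl member starts from `[CH3:3]/[C:1](=[CH:9]\[CH:7]=[O:5])c1ccc(Cl)cc1`, with the same chain and the 4-chlorophenyl group on C1 in place of the ethyl group. Nothing else differs between them.

The reaction, drawn for the ethyl member, is `CC/[C:1]([CH3:3])=[CH:9]/[CH:7]=[O:5]>>CC[C:1](=[CH2:3])/[CH:9]=[CH:7]\[OH:5]`. H3 leaves C3 and ends up on O5: the H3-C3 bond breaks and the H3-O5 bond forms. In the drawing C3-C1 rises to a double bond, C1-C9 drops to a single bond, C9-C7 rises to a double bond and C7-O5 drops to a single bond. The products are the dienol `[CH2:3]=[C:1](/[CH:9]=[CH:7]\[OH:5])CC` and its 4-chlorophenyl partner `[CH2:3]=[C:1](/[CH:9]=[CH:7]\[OH:5])c1ccc(Cl)cc1`. The changed group sits on C1. That atom takes part in neither the H3-C3 nor the H3-O5 bond, and it stands right next to C3, the carbon that gives up H3.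

The forecaster reasoned that what mattered at C1 would be support for the double-bond character building between C1 and C3. It expected the ethyl group to offer only modest electron release. It expected the ring of the 4-chlorophenyl group to overlap with that developing bond and spread any charge or radical character gathering at C1. The chlorine at the para position was thought to trim this help without removing it. Against that, the aryl ring would have to twist somewhat out of line with the chain, and conjugation should also steady the reactant. The forecaster concluded that the gain at the transition state would outweigh those losses. It expected the 4-chlorophenyl member to have the lower barrier and guessed the size of the gap.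

What follows is electronic energy at ωB97M-V/def2-TZVP on geometries from B3LYP-D3(BJ)/def2-SVP in the gas phase wherever nothing else is named, with each barrier counted from the reactant at its lowest located minimum. The blind forecast that the 4-chlorophenyl member would have the lower barrier holds: the barrier in electronic energy above the reactant at its lowest located minimum at ωB97M-V/def2-TZVP//B3LYP-D3(BJ)/def2-SVP in the gas phase for the ethyl member, 30.2 kcal/mol, is higher than that for the 4-chlorophenyl member, 28.1 kcal/mol. As for the size of the gap, the blind forecast of 1.5 kcal/mol for the gap by which the 4-chlorophenyl member would lie below the other, both barriers taken in electronic energy above the reactant at its lowest located minimum at ωB97M-V/def2-TZVP//B3LYP-D3(BJ)/def2-SVP in the gas phase, came out 0.6 kcal/mol too small, which counts as a hit. Member against member, the barrier in electronic energy above the reactant at its lowest located minimum at ωB97M-V/def2-TZVP//B3LYP-D3(BJ)/def2-SVP in the gas phase of the 4-chlorophenyl member lies 2.1 kcal/mol below that of the ethyl member.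

Now to the transition states themselves. Bond orders are Wiberg bond orders in the IAO basis and charges are IAO charges, at B3LYP-D3(BJ)/def2-SVP. The group on C1 stands beside C3. The bond to ask about is H3-C3, and then H3-O5. H3-C3 and H3-O5 are about equally far along at the transition state of the ethyl member, and H3-C3 and H3-O5 are about equally far along at the transition state of the 4-chlorophenyl member. Side by side, the two members are about the same in the H3-O5 distance, the H3-C3 distance, the charge on H3, the charge on C3 and the charge on O5, all at the transition state. Along the reaction path, the transition state is central in both members. Where the step ends, the reaction energy in electronic energy between the reactant and the product, each at its lowest located minimum at ωB97M-V/def2-TZVP//B3LYP-D3(BJ)/def2-SVP in the gas phase for the 4-chlorophenyl member, 7.5 kcal/mol, is lower than that for the ethyl member, 9.3 kcal/mol. Last comes the pair of barriers from the geometry calculations, where the barrier in electronic energy above the reactant at its lowest located minimum at B3LYP-D3(BJ)/def2-SVP in the gas phase for the 4-chlorophenyl member, 26.2 kcal/mol, is lower than that for the ethyl member, 27.8 kcal/mol.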